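Start with what the drawing shows. The reactant `CCC[C@H:4]([CH2:9][CH:1]=[CH2:5])[CH:8]=[CH2:3]` is a chain with two terminal vinyl ends. C4 is the branching carbon: it carries the propyl chain, the vinyl group C8 and C3, and the methylene C9, which leads on to the other alkene, C1 and C5. In the product `CCC/[CH:4]=[CH:8]/[CH2:3][CH2:5][CH:1]=[CH2:9]` the propyl chain sits on an alkene carbon inside the chain.

Reading across the arrow, C5-C3 forms between the two alkene ends, and C9-C4 breaks at the branching carbon. C4-C8 rises to a double bond and C1-C9 rises to a double bond. C8-C3 drops to a single bond, and C5-C1 drops to a single bond. The reacting atoms form a ring of six atoms at the transition state, and its shape is a boat.

What would one expect from the structures alone? The forecaster reasoned that a rearrangement of this kind would pass through a single transition state with no intermediate. It reasoned that the bond changes would be coupled and that the transition state would lie near the middle of the path. The forecaster argued that the propyl group on C4 should support radical-like character growing on that carbon, so it expected the breaking of C9-C4 to run slightly ahead of the making of C5-C3. For the height of the climb, the forecaster thought that the boat arrangement would put the two three-carbon fragments face to face with extra repulsion between their ends. It reasoned that this would cost energy and that the propyl group would give back only some of it.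

Now to the path itself, with two conventions set down. For the energies, what follows is electronic energy at B3LYP-D3(BJ)/def2-SVP in the gas phase wherever nothing else is named, with each barrier counted from the minimum at the reactant end of the path. For the bonds, the bond orders are of Wiberg's kind, in the IAO basis and the charges are IAO charges.

The place to look at the start is the gap between the two alkene ends and the bond at the branching carbon: at 2% of the stretch of the path in which the bonds change the electronic energy at B3LYP-D3(BJ)/def2-SVP in the gas phase is 18.3 kcal/mol above the minimum at the reactant end of the path, with C5-C3 at 2.71 Å (bond order 0.03), C9-C4 at 1.68 Å (0.89).

The next thing to ask is where the top of the path comes. The transition state comes at 51% of the stretch of the path in which the bonds change. The climb to that top comes out as a 38.9 kcal/mol barrier in electronic energy above the minimum at the reactant end of the path at B3LYP-D3(BJ)/def2-SVP in the gas phase. On the same geometries, a second method returns a 46.6 kcal/mol barrier in electronic energy above the minimum at the reactant end of the path at ωB97M-V/def2-TZVP//B3LYP-D3(BJ)/def2-SVP in the gas phase. As for the height, the blind forecast of 40.0 kcal/mol for the barrier in electronic energy above the minimum at the reactant end of the path at B3LYP-D3(BJ)/def2-SVP in the gas phase lies 1.1 kcal/mol over the calculated value and counts as a hit.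

On the far side of the top the same two bonds are the ones to watch again, now on the way to the product: at 76% of the stretch of the path in which the bonds change the electronic energy at B3LYP-D3(BJ)/def2-SVP in the gas phase is 30.8 kcal/mol above the minimum at the reactant end of the path, with C5-C3 at 1.95 Å (bond order 0.74), C9-C4 at 2.46 Å (0.11).

Three questions remain. Where the transition state lies among the bond changes is quickly said: the blind forecast that the transition state would be central holds: judged by how far the bond changes have come, the transition state is central. The forecast that the path would run in one stage holds: along the path the bonds change in one stage. Concerning the sequence of the two sigma bonds, the forecast that C9-C4 would change before C5-C3 along the path has the numbers leaning its way: the bond orders put C9-C4 ahead, though not by enough on every measure for a firm call.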